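Let us put on the board what the forecaster could see, and what not. It saw the two drawn structures, `C=C(C)[N@H+:6]([O-:1])[C:9](N)=O` going to `C=C(C)[NH:6][O:1][C:9](N)=O`, the list of bonds that change, and the method. It saw no number of the calculation.

What do the drawings alone tell us? N6 is drawn with a positive formal charge and carries four things: a hydrogen, the propenyl group, the oxide oxygen O1 with its negative formal charge, and the carbonyl carbon C9 of the carbamoyl group. In the product both formal charges are gone, and C9 hangs on O1. So C9-O1 forms and N6-C9 breaks, while N6 and O1 stay joined. The three reacting atoms are each other's neighbours, so the transition state is a ring of three atoms.

Now the forecaster's line of thought. The forecaster reasoned that a reactant with opposite charges on adjacent atoms, going to a neutral product, should release much energy. It reasoned that the oxide oxygen would be a strong nucleophile, and that the carbonyl carbon could take up the incoming oxygen through its pi system. The forecaster thought that the amino group on C9 would damp the electrophilic character of that carbon, so that the barrier should stay away from the trivially small. From these points a barrier of middling height was expected. The forecaster argued that a step so strongly downhill should have a transition state that looks like the reactant. The breaking bond was expected to be stretched somewhat beyond its starting value, and the forming bond was expected to be still long. The forecaster reasoned that the tight ring would confine both distances to a narrow range, and that the forming bond should be the longer of the two.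

We turn to the geometry that the calculation gives. The starting minimum has N6-C9 at 1.59 Å at the reactant end of the path. The saddle point shows lengths of 1.74 Å for C9-O1 and 1.56 Å for N6-C9 at the transition state, and it carries a single imaginary frequency of 419i cm-1. In that mode, of the stretching of the two forming and breaking bonds in the imaginary mode, C9-O1 makes up 84%. Once the migration is done we find C9-O1 at 1.37 Å at the product end of the path.

How far have the bonds changed at that point? For what comes next, charges are IAO charges and bond orders are Wiberg bond orders in the IAO basis, at B3LYP-D3(BJ)/def2-SVP. The calculation gives a bond order of 0.42 for C9-O1 at the transition state and a bond order of 0.67 for N6-C9. Counted as progress, C9-O1 has covered 37% of the way to its product bond order, and N6-C9 has covered 9% of the way to its product bond order. As for the pair, on average the two forming and breaking bonds stand at 23% of their change in bond order.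

The charges come next. At the start the calculation puts -0.65 e on O1 at the reactant end of the path and 0.47 e on C9. At the saddle point it puts -0.51 e on O1 at the transition state and 0.56 e on C9.

Now we need the energies, and a convention for them: energies are given in electronic energy at M06-2X/def2-TZVP//B3LYP-D3(BJ)/def2-SVP in the gas phase, unless something else is named, and a barrier is counted from the minimum at the reactant end of the path. For the climb the calculation gives a 20.6 kcal/mol barrier in electronic energy above the minimum at the reactant end of the path at M06-2X/def2-TZVP//B3LYP-D3(BJ)/def2-SVP in the gas phase. For the whole step it gives a reaction energy of -24.9 kcal/mol in electronic energy between the minima at the two ends of the path at M06-2X/def2-TZVP//B3LYP-D3(BJ)/def2-SVP in the gas phase.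

That leaves the verdicts, item by item. On the height of the climb: the blind forecast of 18.0 kcal/mol for the barrier in electronic energy above the minimum at the reactant end of the path at M06-2X/def2-TZVP//B3LYP-D3(BJ)/def2-SVP in the gas phase came out 2.6 kcal/mol too low. On the position of the transition state: the blind forecast that the transition state would be early holds: this is an early transition state. On the forming bond: the blind forecast of 1.95 Å for C9-O1 at the transition state came out 0.21 Å too long. On the breaking bond: the forecast of 1.68 Å for N6-C9 came out 0.12 Å too long, which counts as a hit.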